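Read the chain of `[H]\[N:7]=[N:3]/[C:6](N)=[C:9](N)\[CH:4]=[N:1]/[H]` from one end to the other. N7 carries a hydrogen and is doubly bonded to N3. N3 sits on C6, which bears an amino group and is doubly bonded to C9. C9 bears a second amino group and is linked to C4, a carbon with one hydrogen that is doubly bonded to N1, the nitrogen of an imine end. Every carbon of the backbone has a nitrogen on it or beside it.

The product is `N[C@@:9]12[NH:1][C@@H:4]1[N:3]([NH-:7])[C:6]2=[NH2+]`. Two bonds form. C9-N1 closes a three-membered ring of C9, N1 and C4. C4-N3 closes a four-membered ring of C4, N3, C6 and C9. The two rings share the link between C9 and C4. Along the way C6-C9 drops to a single bond, C4-N1 drops to a single bond, and N3-N7 drops to a single bond. As drawn, N7 ends with a formal negative charge outside the ring, and the amino group on C6 ends as a doubly bonded, positively charged nitrogen. An open, neutral chain has turned into two small fused rings with separated formal charges.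

The geometries of the saddle point and of the minima on both sides were found at B3LYP-D3(BJ)/def2-SVP; the other levels are single points on those geometries. How high is the barrier for such a closure? What does each of the other levels make of it? How far does the product lie from the reactant?

A word on conventions before any energy: what follows is electronic energy at B3LYP-D3(BJ)/def2-SVP in the gas phase wherever nothing else is named, with each barrier counted from the minimum at the reactant end of the path.

For the climb to the saddle point, with the saddle point and the minima on both sides kept as optimised at B3LYP-D3(BJ)/def2-SVP, the barrier in electronic energy above the minimum at the reactant end of the path in the gas phase comes to 64.1 kcal/mol at B3LYP-D3(BJ)/def2-SVP, 63.5 kcal/mol at B3LYP/def2-SVP, 65.7 kcal/mol at M06-2X/def2-TZVP and 64.5 kcal/mol at ωB97M-V/def2-TZVP.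

Now the two ends of the path. The geometry's own level yields a 56.1 kcal/mol reaction energy in electronic energy between the minima at the two ends of the path at B3LYP-D3(BJ)/def2-SVP in the gas phase. With the dispersion term left off, the result is a 55.4 kcal/mol reaction energy in electronic energy between the minima at the two ends of the path at B3LYP/def2-SVP//B3LYP-D3(BJ)/def2-SVP in the gas phase. Next comes a 52.9 kcal/mol reaction energy in electronic energy between the minima at the two ends of the path at M06-2X/def2-TZVP//B3LYP-D3(BJ)/def2-SVP in the gas phase. The fourth value is a 53.3 kcal/mol reaction energy in electronic energy between the minima at the two ends of the path at ωB97M-V/def2-TZVP//B3LYP-D3(BJ)/def2-SVP in the gas phase.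

That leaves the shifts in the barrier against the geometry's own level, taken in the same order. For the dispersion term, at B3LYP-D3(BJ)/def2-SVP, in electronic energy, the D3(BJ) dispersion term moves the barrier, counted from the minimum at the reactant end of the path, by 0.7 kcal/mol, which counts as about the same. Set against B3LYP-D3(BJ)/def2-SVP, M06-2X/def2-TZVP//B3LYP-D3(BJ)/def2-SVP raises the barrier, counted from the minimum at the reactant end of the path, by 1.5 kcal/mol, both in electronic energy in the gas phase. Set against B3LYP-D3(BJ)/def2-SVP, ωB97M-V/def2-TZVP//B3LYP-D3(BJ)/def2-SVP moves the barrier, counted from the minimum at the reactant end of the path, by 0.4 kcal/mol, which counts as about the same, both in electronic energy in the gas phase.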